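In the reaction as drawn, `O=[C:5]=[C:2](F)F.Clc1ccccc1C[C:7]#[CH:9]>>O=[C:5]1[C:2](F)(F)[CH:9]=[C:7]1Cc1ccccc1Cl`, two fluorine atoms sit on C2 and a doubly bonded oxygen sits on C5; C9 carries one hydrogen, and C7 carries a methylene group attached to a benzene ring with a chlorine at the ortho position. As drawn, from left to right, this step is a [2+2] cycloaddition of a ketene with an alkyne to a cyclobutenone. Partner A is `O=[C:5]=[C:2](F)F`, which bears C2 and C5, and partner B is `[CH:9]#[C:7]Cc1ccccc1Cl`, which bears C7 and C9. Two bonds form, C2-C9 and C5-C7. The drawn product contains a four-membered ring. Drawn double in partner A, C2-C5 drops to a single bond; C7-C9, drawn triple in partner B, is drawn double in the product. Three questions are open from the drawing. How long are the new bonds at the saddle point? Which of them has come further there? What does it cost to bring the partners into that shape?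

The optimised saddle point has lengths of 2.75 Å for C2-C9 and 1.90 Å for C5-C7 at the transition state, and it has a single imaginary frequency of 318i cm-1. C5-C7 makes up 98% of the stretching of the two forming bonds in the imaginary mode. For scale, the cyclobutenone has a C2-C9 distance of 1.52 Å at the product end of the path and a C5-C7 distance of 1.50 Å. To describe the bonding, bond orders are Wiberg bond orders in the IAO basis and charges are IAO charges, at B3LYP-D3(BJ)/def2-SVP. The bond order of C5-C7 at the transition state, 0.38, is larger than that of C2-C9, 0.10. In terms of progress, C5-C7 stands at 37% of its change in bond order at the transition state, and C2-C9 stands at 10% of its change in bond order. Along the path C2-C9 lags behind C5-C7. The path runs in two stages through a single transition state, with no minimum between them, and the saddle point is early.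

Where does charge move as C5-C7 forms? On partner B, the calculation places a charge of -0.02 e on C7 at the reactant end of the path and a charge of 0.04 e on C7 at the transition state. On partner A, it places a charge of 0.33 e on C5 at the reactant end of the path and a charge of 0.26 e on C5 at the transition state.

The energies come next. Unless the sentence names something else, read every energy as electronic energy at ωB97X-D/def2-SVP on geometries from B3LYP-D3(BJ)/def2-SVP in the gas phase and every barrier as measured from the separated molecules. What does bending each partner cost? The electronic distortion energy of partner B at B3LYP-D3(BJ)/def2-SVP in the gas phase, 4.6 kcal/mol, is smaller than that of partner A, 16.3 kcal/mol. Set against this cost is an electronic interaction energy of -18.8 kcal/mol between the two distorted partners at the transition state at B3LYP-D3(BJ)/def2-SVP in the gas phase. How high is the climb from the separated molecules? The calculation gives a barrier of 5.5 kcal/mol in electronic energy above the separated molecules at ωB97X-D/def2-SVP//B3LYP-D3(BJ)/def2-SVP in the gas phase. Where does the step end? The path finishes at the cyclobutenone, with a reaction energy of -79.9 kcal/mol in electronic energy between the separate, relaxed molecules of the two sides at ωB97X-D/def2-SVP//B3LYP-D3(BJ)/def2-SVP in the gas phase.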